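Let us begin with the bonds that have to be made and broken, and you can read them straight off the reaction: `CS(=O)(=O)[N:4]=[N+:5]=[N-:2].COB(OC)[CH:8]=[CH2:1]>>COB(OC)[C@@H:8]1[N:4](S(C)(=O)=O)[N:5]=[N:2][CH2:1]1`. Two bonds form, N4-C8 and N2-C1. No bond is drawn as cut through. C8-C1 drops to a single bond, and N4-N5 drops to a single bond as well.

Now walk along the two partners with me. On the left you have three nitrogens in a row, N4, N5 and N2. N4 carries the methylsulfonyl group, N5 has the formal plus charge and N2 has the formal minus charge. On the right stands a unit of two carbons: C8 carries the boron with its two methoxy groups, and C1 is the methylene end.

Notice which end goes where. N4, the nitrogen with the sulfonyl group, is joined to C8, the carbon with the boron, and that puts the two groups on neighbouring ring atoms. N2, the bare nitrogen end, is joined to C1. Now count the ring on the product side: C8, N4, N5, N2, C1 and back to C8, five atoms. The sulfonyl group stays on N4, and the boron stays on C8. You will also see that the drawn changes touch neither the boron, the oxygens nor the sulfur.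

The step drawn here, read from left to right, is a 1,3-dipolar cycloaddition of an azide to an alkene.

You need two conventions before we walk the path. The level is B3LYP-D3(BJ)/def2-SVP in the gas phase, the energies are given in electronic energy and a barrier is counted from the complex of the two partners, unless something else is named. The bond orders are of Wiberg's kind, in the IAO basis. Along the path the bonds change in one stage.

Look at the pairs N4 and C8, N2 and C1. 4% into the stretch of the path in which the bonds change, the electronic energy at B3LYP-D3(BJ)/def2-SVP in the gas phase stands at 8.9 kcal/mol above the complex of the two partners; N4-C8 is 2.52 Å long (bond order 0.05), N2-C1 is 2.58 Å long (0.07).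

Where does the transition state stand on this path? The transition state comes at 46% of the stretch of the path in which the bonds change. How far have the two forming bonds come there? The two forming bonds have made 37% of their change in bond order at the transition state, on average: by that measure (under 40% early, over 60% late) it is early; where it lies on the way, in per cent of the stretch, is another measure. How high does the path go at that point? The computed answer is a barrier of 17.1 kcal/mol at B3LYP-D3(BJ)/def2-SVP in the gas phase, in electronic energy, above the complex of the two partners. Beside it stands a barrier of 22.5 kcal/mol at ωB97M-V/def2-TZVP//B3LYP-D3(BJ)/def2-SVP in the gas phase, in electronic energy, above the complex of the two partners.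

Now return to the pairs N4 and C8, N2 and C1. 50% into the stretch of the path in which the bonds change, the electronic energy at B3LYP-D3(BJ)/def2-SVP in the gas phase stands at 17.0 kcal/mol above the complex of the two partners; N4-C8 is 2.17 Å long (bond order 0.31), N2-C1 is 1.96 Å long (0.50). At 50% of that stretch the path is not yet at its end: the energy there lies 37.3 kcal/mol above the minimum at the product end of the path. The calculation gives a reaction energy of -20.3 kcal/mol at B3LYP-D3(BJ)/def2-SVP in the gas phase, in electronic energy, between the minima at the two ends of the path.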